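Look at the bonds you have to make in `CN(C)C(=O)[CH:3]=[N+:8]=[N-:1].COC(=O)C[C:7]#[CH:5]>>COC(=O)C[C:7]1=[CH:5][N:1]=[N:8][C@@H:3]1C(=O)N(C)C`: C3-C7 forms and N1-C5 forms. And the bonds to break? The drawing shows none broken outright: C3-N8 drops to a single bond, and C7-C5 is drawn triple on the left and double on the right. C3 carries the dimethylamide group, C7 carries the side chain with the ester group, and C5 carries a hydrogen. In the product, C3, N8, N1, C5 and C7 make up a ring of five atoms. As drawn, from left to right, this step is a 1,3-dipolar cycloaddition of a diazo compound to an alkyne.

The saddle point and the minima on both sides were optimised at B3LYP-D3(BJ)/def2-SVP. At that saddle point the reacting atoms form a ring of five atoms, and the carbonyl group on C3 is s-trans. Every other level you meet here is a single point on those same structures. That leaves you two open questions. How high is the barrier? And how far does that number differ from level to level?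

For the energies, unless the sentence names something else, read every energy as electronic energy at B3LYP-D3(BJ)/def2-SVP in the gas phase and every barrier as measured from the separated molecules. How high, then? The calculation has a barrier of 10.3 kcal/mol at B3LYP-D3(BJ)/def2-SVP in the gas phase, in electronic energy, above the separated molecules. For the step as a whole you get a -55.8 kcal/mol reaction energy at B3LYP-D3(BJ)/def2-SVP in the gas phase, in electronic energy, between the separate, relaxed molecules of the two sides.

Now keep the structures and the functional, and change the basis set. The saddle point now comes out with a barrier of 15.3 kcal/mol at B3LYP-D3(BJ)/def2-TZVP//B3LYP-D3(BJ)/def2-SVP in the gas phase, in electronic energy, above the separated molecules. The two sides of the reaction are separated by a -48.3 kcal/mol reaction energy at B3LYP-D3(BJ)/def2-TZVP//B3LYP-D3(BJ)/def2-SVP in the gas phase, in electronic energy, between the separate, relaxed molecules of the two sides. What shift is that for the barrier? With B3LYP-D3(BJ)/def2-SVP as the reference, B3LYP-D3(BJ)/def2-TZVP//B3LYP-D3(BJ)/def2-SVP gives a barrier, counted from the separated molecules, that is 5.0 kcal/mol higher, in electronic energy in the gas phase.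

Next comes another functional, on two basis sets in turn. With the first basis set, you read a barrier of 15.5 kcal/mol at M06-2X/6-311+G(d,p)//B3LYP-D3(BJ)/def2-SVP in the gas phase, in electronic energy, above the separated molecules. The whole step carries a -52.9 kcal/mol reaction energy at M06-2X/6-311+G(d,p)//B3LYP-D3(BJ)/def2-SVP in the gas phase, in electronic energy, between the separate, relaxed molecules of the two sides. And the shift? With B3LYP-D3(BJ)/def2-SVP as the reference, M06-2X/6-311+G(d,p)//B3LYP-D3(BJ)/def2-SVP gives a barrier, counted from the separated molecules, that is 5.2 kcal/mol higher, in electronic energy in the gas phase. What about the second basis set? There the saddle point has a barrier of 18.1 kcal/mol at M06-2X/def2-TZVP//B3LYP-D3(BJ)/def2-SVP in the gas phase, in electronic energy, above the separated molecules. For the whole step you now have a -50.0 kcal/mol reaction energy at M06-2X/def2-TZVP//B3LYP-D3(BJ)/def2-SVP in the gas phase, in electronic energy, between the separate, relaxed molecules of the two sides. Again, what shift is that? With B3LYP-D3(BJ)/def2-SVP as the reference, M06-2X/def2-TZVP//B3LYP-D3(BJ)/def2-SVP gives a barrier, counted from the separated molecules, that is 7.8 kcal/mol higher, in electronic energy in the gas phase.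

The third functional also comes on two basis sets. Take the one that the geometry's own level uses: you find a barrier of 14.9 kcal/mol at ωB97X-D/def2-SVP//B3LYP-D3(BJ)/def2-SVP in the gas phase, in electronic energy, above the separated molecules. The step as a whole carries a -60.8 kcal/mol reaction energy at ωB97X-D/def2-SVP//B3LYP-D3(BJ)/def2-SVP in the gas phase, in electronic energy, between the separate, relaxed molecules of the two sides. Here is the shift for you: with B3LYP-D3(BJ)/def2-SVP as the reference, ωB97X-D/def2-SVP//B3LYP-D3(BJ)/def2-SVP gives a barrier, counted from the separated molecules, that is 4.6 kcal/mol higher, in electronic energy in the gas phase. One level remains, and what does it say? The saddle point has a barrier of 17.2 kcal/mol at ωB97X-D/6-311+G(d,p)//B3LYP-D3(BJ)/def2-SVP in the gas phase, in electronic energy, above the separated molecules. The two sides are separated by a -56.1 kcal/mol reaction energy at ωB97X-D/6-311+G(d,p)//B3LYP-D3(BJ)/def2-SVP in the gas phase, in electronic energy, between the separate, relaxed molecules of the two sides. And the last shift? With B3LYP-D3(BJ)/def2-SVP as the reference, ωB97X-D/6-311+G(d,p)//B3LYP-D3(BJ)/def2-SVP gives a barrier, counted from the separated molecules, that is 6.9 kcal/mol higher, in electronic energy in the gas phase.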